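As drawn in `Cc1ccc([C:2]2=[CH:8][CH2:1]C[CH2:7]2)cc1>>Cc1ccc([C:2]2=[CH:7]C[CH:1]=[CH:8]2)cc1.[H][H]`, a para-tolyl group sits on C2, next to the reacting carbon C7, while the other reacting carbon, C1, has as its neighbour C8, which bears a single hydrogen.

As drawn, from left to right, this step is a loss of dihydrogen from a five-membered ring (a 1,4-elimination across the ring).

The left side holds one molecule, a cyclopentene in which C2 and C8 are the two ends of the double bond. The benzene ring of its para-tolyl group carries a methyl group para to the bond to C2. C1 and C7 are ring methylene carbons, with H1 as one of the two hydrogens on C1 and H7 as one of the two on C7, and a third ring methylene, unlabelled, links C1 to C7. The right side holds two molecules. One is dihydrogen, made up of H1 and H7. The other is a cyclopentadiene with the para-tolyl group on C2, and there C1 and C7 each bear one hydrogen. The H1-H7 bond forms, and the H1-C1 and C7-H7 bonds break. C1-C8 rises to a double bond, and C2-C7 rises to a double bond. C8-C2 drops to a single bond.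

The energies are electronic, in the gas phase; by reaction energy is meant the difference between the separate, relaxed molecules of the two sides; both levels are run on one set of geometries, from B3LYP-D3(BJ)/def2-SVP.

For this step the calculation gives a reaction energy of 31.8 kcal/mol at B3LYP/def2-SVP and of 33.3 kcal/mol at B3LYP-D3(BJ)/def2-SVP; that is a shift of +1.5 kcal/mol.

For this class (210 counted steps), the shift has a median of +1.7 kcal/mol, eight of ten from +1.4 kcal/mol to +2.1 kcal/mol; this step, one of those counted, lies inside that span.

For a further step of this class, its reaction energy at B3LYP/def2-SVP plus 1.7 kcal/mol stands for the one at B3LYP-D3(BJ)/def2-SVP, usually to within 0.4 kcal/mol, that span's farthest reach from its median; it is the shift's spread that the margin measures: how near either level comes to the true value is another matter.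

Applied to this step, the rule turns 31.8 kcal/mol into 33.5 kcal/mol (plus 1.7 kcal/mol), where B3LYP-D3(BJ)/def2-SVP gives 33.3 kcal/mol, 0.2 kcal/mol away, inside the margin.

How often such an estimate holds was counted on some computed cases of the class; for further cases it may hold less often.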